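In the peroxy acid `Clc1ccc([C:6](=[O:2])[O:5][OH:4])cc1`, the peroxide oxygen O4 bears H4 and is joined to O5. O5 sits on the carbonyl carbon C6, which also carries O2 and a 4-chlorophenyl group. Ethylene, `[CH2:7]=[CH2:10]`, has hydrogens alone on C7 and C10. The full reaction is `[CH2:7]=[CH2:10].Clc1ccc([C:6](=[O:2])[O:5][OH:4])cc1>>[CH2:7]1[CH2:10][O:4]1.Clc1ccc([C:6]([OH:2])=[O:5])cc1`. C7-O4 and C10-O4 form, H4-O2 forms, and O4-H4 and O4-O5 break. As drawn, C6-O2 drops to a single bond, C7-C10 drops to a single bond, and O5-C6 rises to a double bond. The second member is `N#Cc1ccc([C:6](=[O:2])[O:5][OH:4])cc1`, with a 4-cyanophenyl group on C6. C6 is bonded to O2 and O5, and the chlorine or cyano group stands further off, at the para position of the ring.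

The forecaster pictured ethylene attacking O4 as an electrophile, with the carboxyl fragment on C6 as the leaving group. It reasoned that a more electron-poor O4 should lower the barrier. The forecaster thought that the chloro group would make the ring mildly electron-poor. It argued that the cyano group should withdraw more strongly through the ring to C6. That group should make O4 a better electrophile and should stabilize the charge developing on the carboxyl oxygens. The forecaster expected the 4-cyanophenyl member to have the lower barrier. The forecaster concluded that distance from O4 should limit the gap between the members.

What follows is electronic energy at ωB97M-V/def2-TZVP on geometries from B3LYP-D3(BJ)/def2-SVP in the gas phase, with each barrier counted from the separated molecules, wherever nothing else is named. First the direction of the effect. The blind forecast that the 4-cyanophenyl member would have the lower barrier holds: the barrier in electronic energy above the separated molecules at ωB97M-V/def2-TZVP//B3LYP-D3(BJ)/def2-SVP in the gas phase for the 4-cyanophenyl member, 23.4 kcal/mol, is lower than that for the 4-chlorophenyl member, 24.6 kcal/mol. The blind forecast of 1.5 kcal/mol for the gap by which the 4-cyanophenyl member would lie below the other, both barriers taken in electronic energy above the separated molecules at ωB97M-V/def2-TZVP//B3LYP-D3(BJ)/def2-SVP in the gas phase, came out 0.3 kcal/mol too large, which counts as a hit. In the calculation, the barrier in electronic energy above the separated molecules at ωB97M-V/def2-TZVP//B3LYP-D3(BJ)/def2-SVP in the gas phase of the 4-cyanophenyl member lies 1.2 kcal/mol below that of the 4-chlorophenyl member.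

Now the transition states. By bond order is meant the Wiberg bond order in the IAO basis, at B3LYP-D3(BJ)/def2-SVP. The varied group stands on C6, and C6 is bonded to O5. The next bond to ask about is O4-O5. O4-O5 is further along than O4-H4 at the transition state of the 4-chlorophenyl member, and at the transition state of the 4-cyanophenyl member, O4-O5 is further along than O4-H4. Set beside H4-O2, O4-O5 is further along than H4-O2 at the transition state of the 4-chlorophenyl member, and at the transition state of the 4-cyanophenyl member, O4-O5 is further along than H4-O2. The two ethylene carbons come next. At the transition state of the 4-chlorophenyl member, C7-O4 and C10-O4 are about equally far along, and at the transition state of the 4-cyanophenyl member, C7-O4 and C10-O4 are about equally far along. The transfer of H4 remains to be placed. At the transition state of the 4-chlorophenyl member, H4-O2 is less advanced than C7-O4, and at the transition state of the 4-cyanophenyl member, C7-O4 is further along than H4-O2. C7-O4 is further along than O4-H4 at the transition state of the 4-chlorophenyl member, and at the transition state of the 4-cyanophenyl member, C7-O4 is further along than O4-H4. The two members are about the same in the mean share of their change in bond order that the several forming and breaking bonds have made, the share of its change in bond order that C7-O4 has made, the share of its change in bond order that C10-O4 has made, the share of its change in bond order that H4-O2 has made, the share of its change in bond order that O4-H4 has made, the share of its change in bond order that O4-O5 has made and the synchronicity, all at the transition state. The transition state is early in both members.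

The step ends at the separated products, where the reaction energy in electronic energy between the separate, relaxed molecules of the two sides at ωB97M-V/def2-TZVP//B3LYP-D3(BJ)/def2-SVP in the gas phase for the 4-chlorophenyl member, -48.8 kcal/mol, and that for the 4-cyanophenyl member, -49.3 kcal/mol, are about the same. Finally, the barrier in electronic energy above the separated molecules at B3LYP-D3(BJ)/def2-SVP in the gas phase for the 4-chlorophenyl member, 14.7 kcal/mol, is higher than that for the 4-cyanophenyl member, 13.6 kcal/mol.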